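`N#CC[N:4]=[N+:2]=[N-:3].CC(=O)O[CH:6]=[CH2:9]`

Bonds to make and change: N4-C9, N3-C6, N4-N2 and C9-C6, all in `N#CC[N:4]=[N+:2]=[N-:3].CC(=O)O[CH:6]=[CH2:9]>>CC(=O)O[C@@H:6]1[N:3]=[N:2][N:4](CC#N)[CH2:9]1`.

As drawn, from left to right, this step is a 1,3-dipolar cycloaddition of an azide to an alkene.

N4-C9 and N3-C6 form. N4-N2 and C9-C6 each drop to a single bond. Nothing on the drawing breaks outright.

The azide is `N#CC[N:4]=[N+:2]=[N-:3]`. Its three nitrogens make a chain, N4, N2, N3. N4 is the one attached to carbon: it carries the cyanomethyl group, a methylene with a cyano group on it. N2, in the middle of the chain, has a formal plus charge. N3, at the open end, has a formal minus charge and carries no other group. The molecule as a whole is neutral.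

The alkene is `[CH2:9]=[CH:6]OC(C)=O`. Its double bond is C6-C9. C6 has one hydrogen and the oxygen of an acetate ester. C9 is a methylene end with two hydrogens. The carbonyl carbon of the ester is bonded to that oxygen and to a methyl group, and to neither C6 nor C9.

Each end of the azide chain takes one alkene carbon. N4, with the cyanomethyl group, bonds to the methylene end C9. N3 bonds to C6, the carbon with the ester oxygen. The cyano group and the ester group hold none of the changing bonds. At the saddle point the reacting atoms form a ring of five atoms.

The product is `CC(=O)O[C@H:6]1[CH2:9][N:4](CC#N)[N:2]=[N:3]1`. New in it is a five-membered ring of three nitrogens and two carbons, and the formal charges of the azide are gone. N4 keeps the cyanomethyl group as a ring nitrogen, C9 is a ring methylene, and C6 bears the ester oxygen and one hydrogen as a stereocentre, drawn with one configuration.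

Both barriers count from the separated molecules, at B3LYP-D3(BJ)/def2-SVP, with geometries and harmonic frequencies of that level, as ideal gases at 298.15 K and 1 atm each; in this class two molecules meet at the saddle point.

From electronic to Gibbs free energy a barrier adds three changes: zero-point energy, thermal enthalpy, and entropy times minus the temperature.

13.4 kcal/mol in electronic energy, 28.0 kcal/mol in free energy: a correction of +14.6 kcal/mol.

By itself the entropy term is +14.0 kcal/mol: two molecules that moved freely are one unit at the saddle point, and that motion is now vibration.

Four in five of 470 counted reactions of the class show a correction from +12.9 kcal/mol to +15.1 kcal/mol, median +13.9 kcal/mol; here it lies inside that range.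

For a further reaction of the class: its electronic barrier plus 13.9 kcal/mol, margin 1.2 kcal/mol: enough in at least four of five counted reactions.

Here: 13.4 kcal/mol plus 13.9 kcal/mol makes 27.3 kcal/mol, against 28.0 kcal/mol computed: 0.7 kcal/mol apart, inside the margin.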